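`CC(C)[C:7](/[CH:6]=[CH:1]\[CH:3]=[CH:9]\C)=[C:2]=O`

In the left-hand structure an isopropyl group sits on C7 and a methyl group on C9, and C7 also holds the ketene carbon C2, which bears the oxygen: `CC(C)[C:7](/[CH:6]=[CH:1]\[CH:3]=[CH:9]\C)=[C:2]=O>>CC(C)[C:7]1=[CH:6][CH:1]=[CH:3][C@@H:9](C)[C:2]1=O`. As drawn, from left to right, this step is a six-electron ring closure of a dienylketene to a cyclohexa-2,4-dienone.

Read the left-hand molecule along its chain. C2 has two double bonds, one to the oxygen and one to C7, and carries no hydrogen. C7 carries no hydrogen either: its three partners are C2, the isopropyl carbon and C6. From C6 the chain runs on through C1 and C3 to C9. C6 and C1 share a double bond, C1 and C3 a single bond, and C3 and C9 a second double bond. C6, C1 and C3 each bear one hydrogen, and C9 bears one hydrogen and the methyl group. Across the double bond between C6 and C1, C7 and C3 are drawn cis. Across the double bond between C3 and C9, C1 and the methyl group are drawn trans. C2 and C9 stand at the two ends of this chain, and on the left they share no bond.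

One bond is new: C2-C9 forms. The other five changes are changes of order. C2-C7 drops to a single bond. C7-C6 rises to a double bond. C6-C1 drops to a single bond. C1-C3 rises to a double bond. C3-C9 drops to a single bond. The carbon-oxygen double bond stands on both sides as drawn.

The product has a six-membered ring of C2, C7, C6, C1, C3 and C9, closed by C2-C9. In it C2 is a ketone carbon, C7 holds the isopropyl group on a ring double bond, and C9 is a saturated carbon with its hydrogen and methyl group, drawn as a stereocentre.

Both barriers count from the reactant at its lowest located minimum, at B3LYP-D3(BJ)/def2-SVP, with geometries and harmonic frequencies of that level, as an ideal gas at 298.15 K and 1 atm; in this class one molecule passes through the saddle point. Added here are the changes in zero-point energy and thermal enthalpy and the entropy term, which is minus the temperature times the change in entropy. 9.1 kcal/mol in electronic energy, 10.7 kcal/mol in free energy: a correction of +1.6 kcal/mol. One molecule keeps its translation and nearly all its rotation: the entropy term alone comes to +2.5 kcal/mol. In the 66 reactions counted for this class the median correction is +1.3 kcal/mol, four in five from +0.7 kcal/mol to +2.1 kcal/mol; here it lies inside that range. What to try on a further reaction of the class: add 1.3 kcal/mol, allow a margin of 0.8 kcal/mol; at least four cases in five stayed inside that. Here: 9.1 kcal/mol plus 1.3 kcal/mol makes 10.4 kcal/mol, against 10.7 kcal/mol computed: 0.3 kcal/mol apart, inside the margin.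

How often such an estimate holds was counted on some computed cases of the class; for further cases it may hold less often.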